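Which number do people mean when they quote "the barrier" for this ring losing carbon dioxide?

Let us begin with the drawing: `C[C@H](C[Si](C)(C)C)[c:3]1[n:1][s:7][c:5](=O)[o:9]1>>C[C@H](C[Si](C)(C)C)[C:3]#[N+:1][S-:7].O=[C:5]=[O:9]`. C3 carries a saturated carbon that bears a methyl group and a trimethylsilylmethyl arm. In the five-membered ring, C3 is bonded to N1 and O9, while C5 carries the carbonyl oxygen and is bonded to S7 and O9. Two bonds break, C3-O9 and S7-C5. As drawn, from left to right, this step is a loss of carbon dioxide from a 1,3,4-oxathiazol-2-one to a nitrile sulfide.

From these structures the forecaster reasoned that the alkyl group on C3 would be a spectator. It expected the silyl group to be too far away to take part. The forecaster concluded that the barrier should be that of the parent ring fragmentation. It argued that the ring would have to give up its stabilisation while two bonds stretched. The forecaster thought that carbon dioxide would offer a strong driving force. It expected the weak nitrile sulfide and the lost ring stabilisation to oppose that force and to leave the step uphill in electronic energy.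

First the convention: barriers are counted from the reactant at its lowest located minimum; unless something else is named they are given in electronic energy, in the gas phase, at ωB97M-V/def2-TZVP//B3LYP-D3(BJ)/def2-SVP. The saddle point carries a barrier of 38.5 kcal/mol in electronic energy above the reactant at its lowest located minimum at ωB97M-V/def2-TZVP//B3LYP-D3(BJ)/def2-SVP in the gas phase. The blind forecast of 32.0 kcal/mol for the barrier in electronic energy above the reactant at its lowest located minimum at ωB97M-V/def2-TZVP//B3LYP-D3(BJ)/def2-SVP in the gas phase was 6.5 kcal/mol too low.

Now we can walk through the kinds of energy. Next comes a barrier of 36.4 kcal/mol in electronic energy with zero-point energy above the reactant at its lowest located minimum at ωB97M-V/def2-TZVP//B3LYP-D3(BJ)/def2-SVP in the gas phase. After it stands a barrier of 37.0 kcal/mol in enthalpy above the reactant at its lowest located minimum at ωB97M-V/def2-TZVP//B3LYP-D3(BJ)/def2-SVP in the gas phase. The free energy of activation is the difference in free energy between the transition state and the reactant, the quantity that enters a rate expression. The step then shows a barrier of 35.6 kcal/mol in free energy (harmonic, 1 atm) above the reactant at its lowest located minimum at ωB97M-V/def2-TZVP//B3LYP-D3(BJ)/def2-SVP in the gas phase. The next refinement yields a barrier of 35.7 kcal/mol in free energy (low modes after Grimme, 1 atm) above the reactant at its lowest located minimum at ωB97M-V/def2-TZVP//B3LYP-D3(BJ)/def2-SVP in the gas phase. Changing the standard state leaves a barrier of 35.6 kcal/mol in free energy (harmonic, 1 M) above the reactant at its lowest located minimum at ωB97M-V/def2-TZVP//B3LYP-D3(BJ)/def2-SVP in the gas phase and a barrier of 35.7 kcal/mol in free energy (low modes after Grimme, 1 M) above the reactant at its lowest located minimum at ωB97M-V/def2-TZVP//B3LYP-D3(BJ)/def2-SVP in the gas phase.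

The starting point of the count can change too. The path has its own first minimum, and from there the calculation counts a barrier of 36.9 kcal/mol in electronic energy above the minimum at the reactant end of the path at ωB97M-V/def2-TZVP//B3LYP-D3(BJ)/def2-SVP in the gas phase.

Where does the step lead? The step ends with a reaction energy of 8.2 kcal/mol in electronic energy between the minima at the two ends of the path at B3LYP-D3(BJ)/def2-SVP in the gas phase. It also carries a reaction energy of 15.6 kcal/mol in electronic energy between the minima at the two ends of the path at ωB97M-V/def2-TZVP//B3LYP-D3(BJ)/def2-SVP in the gas phase. The separated products show a reaction energy of 22.0 kcal/mol in electronic energy between the separate, relaxed molecules of the two sides at ωB97M-V/def2-TZVP//B3LYP-D3(BJ)/def2-SVP in the gas phase. The blind forecast of 8.0 kcal/mol for the reaction energy in electronic energy between the separate, relaxed molecules of the two sides at ωB97M-V/def2-TZVP//B3LYP-D3(BJ)/def2-SVP in the gas phase was 14.0 kcal/mol too low.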